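The bonds that have to be made and changed carry their atom labels in the reaction as drawn: `C=CC[N+:6](=[CH2:3])[O-:4].CC(=O)O[CH:1]=[CH2:7]>>C=CC[N:6]1[CH2:3][C@@H:1](OC(C)=O)[CH2:7][O:4]1`. The step drawn here, read from left to right, is a 1,3-dipolar cycloaddition of a nitrone to an alkene. Two bonds have to be made, C3-C1 and O4-C7, and no bond is drawn as broken. C3-N6 drops to a single bond, and C1-C7 drops to a single bond. N6-O4 is drawn as a single bond on both sides of the arrow.

The nitrone contributes a chain of three atoms: C3, N6 and O4. C3 is a methylene end, bearing two hydrogens and double-bonded to N6. N6 carries the formal positive charge and, as its third substituent, an allyl group, whose own carbon-carbon double bond stands unchanged in the product. O4 is bonded to N6 alone and carries the formal negative charge.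

The alkene is vinyl acetate, and its double bond joins C1 and C7. C1 bears one hydrogen and the oxygen of the acetoxy group. C7 is a methylene end with two hydrogens and no other substituent. The new bonds pair C3 with the substituted carbon C1, and O4 with the methylene carbon C7.

The product holds a new saturated five-membered ring made of N6, C3, C1, C7 and O4. N6 now bears the allyl group and no formal charge, O4 bears no formal charge, and C1 bears the acetoxy group and is a stereocentre as drawn.

Both barriers are electronic energies in the gas phase, counted from the separated molecules, on geometries from B3LYP-D3(BJ)/def2-SVP. This step's numbers are for its exo transition state. The barrier of this step: 15.7 kcal/mol at B3LYP/def2-SVP; 8.4 kcal/mol at B3LYP-D3(BJ)/def2-SVP; the move, -7.3 kcal/mol. In its class, 299 steps computed alike, the same change comes to -8.6 kcal/mol in the median and to between -10.1 kcal/mol and -7.3 kcal/mol in eight of ten: this step lies at the upper edge of that span. Add the class's median to a barrier at B3LYP/def2-SVP: in eight of ten or more of these steps the sum lay within 1.5 kcal/mol of the barrier at B3LYP-D3(BJ)/def2-SVP; on a next step of the class allow for as much. For this step too the sum came within the allowance: 7.1 kcal/mol, 1.3 kcal/mol from its barrier at B3LYP-D3(BJ)/def2-SVP; with nothing added the two barriers lie 7.3 kcal/mol apart; this step is itself among the 299 steps counted.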